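`CC(C)[O:8][C:5]1(CC2CC2)[N:3]=[N:1]1`

Two groups sit on C5, the one carbon of the reactant's diazirine ring: an isopropoxy group, joined through O8, and a cyclopropylmethyl group, joined through its methylene carbon. The reaction as drawn is `CC(C)[O:8][C:5]1(CC2CC2)[N:3]=[N:1]1>>CC(C)[O:8][C:5]CC1CC1.[N:3]#[N:1]`. The step drawn here, read from left to right, is a loss of dinitrogen from a diazirine to a carbene. The diazirine `CC(C)[O:8][C:5]1(CC2CC2)[N:3]=[N:1]1` holds a three-membered ring made of C5, N3 and N1, with a double bond between the two nitrogen atoms and a single bond from each of them to C5. Neither nitrogen atom bears a substituent, and no formal charge is drawn on any ring atom. C5 is a fully substituted carbon with four bonds to four different neighbours, two of them in the ring. The C5-N3 bond breaks, and the C5-N1 bond breaks in the same step. N3 and N1 leave as the molecule `N#N`, in which they are drawn with a triple bond. In the carbene `CC(C)[O:8][C:5]CC1CC1`, C5 bears two substituents, O8 and the methylene carbon, and belongs to no ring. On geometries from B3LYP-D3(BJ)/def2-SVP throughout: electronic energies in the gas phase, with barriers from the reactant at its lowest located minimum. This step's barrier is 28.5 kcal/mol at B3LYP/def2-SVP and 28.4 kcal/mol at B3LYP-D3(BJ)/def2-SVP: it moves by -0.1 kcal/mol. The median move among 106 steps of its class computed alike is -0.3 kcal/mol; the middle eight tenths reach from -0.8 kcal/mol to +0.6 kcal/mol: this step lies inside that span. The class's median move, -0.3 kcal/mol, is slight, and the allowance is what counts; the B3LYP-D3(BJ)/def2-SVP barrier of a next step computed alike is estimated from its B3LYP/def2-SVP barrier by adding the class's median, and 0.9 kcal/mol is the allowance: eight of ten or more of the steps counted came within the allowance. With no median added, this step's two barriers, 28.5 kcal/mol and 28.4 kcal/mol, are 0.1 kcal/mol apart; adding the median gives 28.2 kcal/mol and leaves 0.2 kcal/mol: within the allowance; here the barrier at B3LYP/def2-SVP taken as it is lies nearer than the sum. This step does not belong to the 106 steps counted.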